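Question: how high is the barrier for the ring closure between `C=CC[N+](=C)[O-]` and `C#CSC`, and on what does the quoted number depend?

Read the drawn structures. In `C=CC[N+:6](=[CH2:5])[O-:9]` the nitrogen N6 carries a positive formal charge and three neighbours: an allyl group, the unsubstituted methylene carbon C5, and the oxygen O9 with its negative formal charge. In `CS[C:4]#[CH:2]` the triple bond joins C2, which bears only a hydrogen, to C4, which bears the methylthio group. The product `C=CC[N:6]1[CH2:5][CH:2]=[C:4](SC)[O:9]1` is a five-membered ring. C5-C2 forms and O9-C4 forms, C5-N6 drops to a single bond, C2-C4 drops to a double bond, and the methylthio group ends up on the ring carbon next to oxygen.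

The forecaster reasoned that the sulfur lone pair would feed the triple bond, and that the filled orbital of the alkyne should then work with the empty orbital of the other partner. It reasoned that this push would bring the barrier down only slightly, because it thought the oxygen-bearing partner to be a weak electrophile. For the reaction energy the forecaster argued that trading pi bonds for two sigma bonds should release much energy, and that the kept ring double bond should add to the release.

Now the convention: the level is ωB97M-V/def2-TZVP//B3LYP-D3(BJ)/def2-SVP in the gas phase and the energies are given in electronic energy, unless something else is named; a barrier is counted from the separated molecules. For this saddle point the calculation finds a barrier of 11.5 kcal/mol in electronic energy above the separated molecules at ωB97M-V/def2-TZVP//B3LYP-D3(BJ)/def2-SVP in the gas phase. The blind forecast of 15.0 kcal/mol for the barrier in electronic energy above the separated molecules at ωB97M-V/def2-TZVP//B3LYP-D3(BJ)/def2-SVP in the gas phase was 3.5 kcal/mol too high. Across the whole step comes a -52.7 kcal/mol reaction energy in electronic energy between the separate, relaxed molecules of the two sides at ωB97M-V/def2-TZVP//B3LYP-D3(BJ)/def2-SVP in the gas phase. On this energy, the blind forecast of -40.0 kcal/mol for the reaction energy in electronic energy between the separate, relaxed molecules of the two sides at ωB97M-V/def2-TZVP//B3LYP-D3(BJ)/def2-SVP in the gas phase was 12.7 kcal/mol too high.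

Next, the starting point of the count. The two partners form a complex on their way, and from it the same saddle point stands at a barrier of 16.9 kcal/mol in electronic energy above the complex of the two partners at ωB97M-V/def2-TZVP//B3LYP-D3(BJ)/def2-SVP in the gas phase. At the level of the geometry itself, counted from the complex of the two partners the barrier in electronic energy at B3LYP-D3(BJ)/def2-SVP in the gas phase is 8.3 kcal/mol higher than counted from the separated molecules. One caution: in a basis of this size each partner borrows the other's basis functions once the two are close, which lowers the complex and the transition state by a few kcal/mol against the separated molecules (basis-set superposition).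

Then the level of theory, on unchanged geometries: the barrier in electronic energy above the separated molecules in the gas phase, always with the saddle point and the minima on both sides as optimised at B3LYP-D3(BJ)/def2-SVP, comes to 5.1 kcal/mol at B3LYP-D3(BJ)/def2-SVP, 7.8 kcal/mol at M06-2X/6-31G(d), 12.1 kcal/mol at M06-2X/def2-TZVP, 11.6 kcal/mol at ωB97X-D/6-311+G(d,p) and 11.5 kcal/mol at ωB97M-V/def2-TZVP. Set against the geometry's own level, in electronic energy in the gas phase, the change from B3LYP-D3(BJ)/def2-SVP to M06-2X/6-31G(d)//B3LYP-D3(BJ)/def2-SVP raises the barrier, counted from the separated molecules, by 2.6 kcal/mol. With the other basis, in electronic energy in the gas phase, the change from B3LYP-D3(BJ)/def2-SVP to M06-2X/def2-TZVP//B3LYP-D3(BJ)/def2-SVP raises the barrier, counted from the separated molecules, by 7.0 kcal/mol. Finally, in electronic energy in the gas phase, the change from B3LYP-D3(BJ)/def2-SVP to ωB97X-D/6-311+G(d,p)//B3LYP-D3(BJ)/def2-SVP raises the barrier, counted from the separated molecules, by 6.5 kcal/mol.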